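Student: When people quote "the barrier" for `C=C/C=C/[c:6]1o[cH:9][cH:8][cH:1]1.COC(=O)[CH:3]=[CH2:2]>>C=C/C=C/[C@:6]12O[C@H:9]([CH:8]=[CH:1]1)[C@@H:3](C(=O)OC)[CH2:2]2`, which number do they actually mean?

Tutor: Start with the bonds. Two bonds form, C6-C2 and C9-C3. C6 and C9 are the two ring carbons attached to the oxygen of the five-membered ring, and C6 also carries the open side chain. C2 is the methylene end of the alkene partner, and C3 carries the ester group. None of the drawn bonds breaks outright. C2-C3 drops to a single bond, C6-C1 and C8-C9 each drop to a single bond, and C1-C8 rises to a double bond. The oxygen ends up as a bridge between C6 and C9. The transition state is exo, and its reacting atoms form a ring of six.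

The step drawn here, read from left to right, is a Diels-Alder reaction.

So how high is the climb from the separated molecules to the saddle point? How does that number move when the kind of energy changes? And what happens when the level of theory changes on unchanged geometries?

The short answer to your question is that there are several numbers for one saddle point, and each one needs its convention named. We begin with the plainest convention. Unless something else is named, an energy here is an electronic energy at ωB97M-V/def2-TZVP on geometries from B3LYP-D3(BJ)/def2-SVP in the gas phase and a barrier is counted from the separated molecules. The calculation gives a 20.1 kcal/mol barrier at ωB97M-V/def2-TZVP//B3LYP-D3(BJ)/def2-SVP in the gas phase, in electronic energy, above the separated molecules.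

Now take the kinds of energy one at a time. Zero-point energy is the vibrational energy that every molecule retains in its lowest vibrational state. Including it, the saddle point carries a 21.2 kcal/mol barrier at ωB97M-V/def2-TZVP//B3LYP-D3(BJ)/def2-SVP in the gas phase, in electronic energy with zero-point energy, above the separated molecules. Next comes enthalpy, with a 20.6 kcal/mol barrier at ωB97M-V/def2-TZVP//B3LYP-D3(BJ)/def2-SVP in the gas phase, in enthalpy, above the separated molecules. Free energy brings a 34.3 kcal/mol barrier at ωB97M-V/def2-TZVP//B3LYP-D3(BJ)/def2-SVP in the gas phase, in free energy (harmonic, 1 atm), above the separated molecules. The treatment of the low modes is the next choice. Here the step shows a 35.2 kcal/mol barrier at ωB97M-V/def2-TZVP//B3LYP-D3(BJ)/def2-SVP in the gas phase, in free energy (low modes after Grimme, 1 atm), above the separated molecules. The standard state is the remaining choice, and it applies to both treatments. The harmonic one gives a 32.4 kcal/mol barrier at ωB97M-V/def2-TZVP//B3LYP-D3(BJ)/def2-SVP in the gas phase, in free energy (harmonic, 1 M), above the separated molecules. The other one gives a 33.3 kcal/mol barrier at ωB97M-V/def2-TZVP//B3LYP-D3(BJ)/def2-SVP in the gas phase, in free energy (low modes after Grimme, 1 M), above the separated molecules.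

Now the geometries stay put and the level of theory changes. On the geometries optimised at B3LYP-D3(BJ)/def2-SVP, the saddle point's and those of the minima on both sides, the barrier in electronic energy above the separated molecules in the gas phase comes to 19.4 kcal/mol at B3LYP-D3(BJ)/def2-SVP, 19.1 kcal/mol at M06-2X/6-311+G(d,p), 14.7 kcal/mol at PBE0-D3(BJ)/def2-SVP, 19.5 kcal/mol at ωB97X-D/def2-SVP and 20.1 kcal/mol at ωB97M-V/def2-TZVP. Taken one at a time, with B3LYP-D3(BJ)/def2-SVP as the reference, M06-2X/6-311+G(d,p)//B3LYP-D3(BJ)/def2-SVP moves the barrier, counted from the separated molecules, by no more than 0.3 kcal/mol, in electronic energy in the gas phase: the two values count as about the same. Next, with B3LYP-D3(BJ)/def2-SVP as the reference, PBE0-D3(BJ)/def2-SVP//B3LYP-D3(BJ)/def2-SVP gives a barrier, counted from the separated molecules, that is 4.7 kcal/mol lower, in electronic energy in the gas phase. For the remaining comparison, with B3LYP-D3(BJ)/def2-SVP as the reference, ωB97X-D/def2-SVP//B3LYP-D3(BJ)/def2-SVP moves the barrier, counted from the separated molecules, by no more than 0.1 kcal/mol, in electronic energy in the gas phase: the two values count as about the same.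

Where does the step lead? The step has a 6.0 kcal/mol reaction energy at B3LYP-D3(BJ)/def2-SVP in the gas phase, in electronic energy, between the minima at the two ends of the path. The step also has a -3.9 kcal/mol reaction energy at ωB97M-V/def2-TZVP//B3LYP-D3(BJ)/def2-SVP in the gas phase, in electronic energy, between the minima at the two ends of the path.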